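I begin with the reactant, `C=[C:3]([CH:4]=O)[CH:2]=[C:9](C)C`. I look at C3. It carries a methylene group, the formyl carbon C4, and C2. So C3 has three carbon neighbours and no hydrogen. C2 carries one hydrogen and sits between C3 and C9. C2 and C9 share a double bond. C9 bears two methyl groups. C4 carries the oxygen of the formyl group and one hydrogen. That settles what stands where. Now I ask what can change.

Two products are on the table. I call the one with the ring channel 2: `C=[C:3]([CH:4]=O)[CH:2]=[C:9](C)C>>C=[C:3]1[CH:2]([CH:4]=O)[C:9]1(C)C`. Here C3-C9 forms and C4-C2 forms. C3-C4 breaks. C9-C2 drops to a single bond. C3, C2 and C9 make a three-membered ring in the product, `C=[C:3]1[CH:2]([CH:4]=O)[C:9]1(C)C`. The methylene group stays on C3 as an exocyclic double bond. The formyl group sits on C2, and C9 is a quaternary carbon.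

I call the other one channel 1: `C=[C:3]([CH:4]=O)[CH:2]=[C:9](C)C>>C=[C:3]=[CH:2][C:9](C)(C)[CH:4]=O`. Here one bond forms, C9-C4, and C3-C4 breaks. C3-C2 rises to a double bond. C9-C2 drops to a single bond. The product, `C=[C:3]=[CH:2][C:9](C)(C)[CH:4]=O`, is an allene, with the methylene carbon, C3 and C2 in a row joined by two double bonds. C9 is quaternary here too, with both methyl groups and the formyl group on it. That product has no ring.

I note what the two share. C3-C4 breaks in both. At each saddle point the reacting atoms form a ring of four atoms. What differs is the new partner of C4: C2 in channel 2, C9 in channel 1.

What would one expect from these drawings? The forecaster reasoned that channel 1 would be a migration of the formyl carbon across the conjugated array. It thought that this geometry would be demanding. The forecaster reasoned that channel 2 would need both the formyl shift and the bending of the diene into a closed ring. The forecaster expected that channel 1 would have the lower barrier, and it guessed a definite size for the gap.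

Energies next: the level is B3LYP-D3/TZVP in the gas phase and the energies are given in electronic energy, unless something else is named; a barrier is counted from the reactant as the data set optimised it on its own.

The energies are the RGD1 data set's own, at B3LYP-D3/TZVP; the set assigned each saddle point to its reaction with a trained classifier and reports no path followed from any of them at a DFT level; bond orders and charges are ours, at B3LYP-D3(BJ)/def2-SVP on the data set's geometries.

The blind forecast that channel 1 would have the lower barrier holds: the barrier in electronic energy at B3LYP-D3/TZVP in the gas phase (above the reactant as the data set optimised it on its own) on channel 2, 86.5 kcal/mol, is higher than that on channel 1, 77.7 kcal/mol.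

Channel 1 has the lower barrier of the two channels told here. In the calculation, the barrier in electronic energy at B3LYP-D3/TZVP in the gas phase (above the reactant as the data set optimised it on its own) of channel 2 lies 8.8 kcal/mol above that of channel 1. The blind forecast of 8.0 kcal/mol for the gap by which channel 1 would lie below the other, both barriers taken in electronic energy at B3LYP-D3/TZVP in the gas phase (above the reactant as the data set optimised it on its own), came out 0.8 kcal/mol too small, which counts as a hit.

Now the reaction energies. The reaction energy in electronic energy at B3LYP-D3/TZVP in the gas phase (between the molecules of the two sides, each as the data set optimised it on its own) on channel 2, 20.8 kcal/mol, is higher than that on channel 1, 17.2 kcal/mol.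

I turn to the saddle points themselves. A word on terms: by bond order is meant the Wiberg bond order in the IAO basis, by charge the IAO charge, at B3LYP-D3(BJ)/def2-SVP on the data set's geometries. I place the two saddle points. The transition state is central in both channels.

I read channel 1. C4 has two partners at its saddle point, C3 and C9. C3-C4 at the transition state of channel 1, 1.96 Å, is shorter than C9-C4, 2.00 Å.

Now channel 2, with three lengths to read. The optimised structure has C3-C9 at 2.36 Å and C4-C2 at 1.54 Å and C3-C4 at 1.71 Å at the transition state of channel 2. C4-C2 is further along than C3-C9 at the transition state of channel 2, and C4-C2 is further along than C3-C4 at the transition state of channel 2.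

One atom changes its bonding in both channels, and I pick it: C9, the carbon with the two methyl groups. The charge on C9 at the transition state of channel 1, -0.02 e, is more negative than that at the transition state of channel 2, 0.17 e.

Does the charge on C9 go along with the barrier here?

In this pair the lower barrier in electronic energy at B3LYP-D3/TZVP in the gas phase goes with the more negative charge on C9 at the transition state.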